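I read the structures first: `CCO[C:8](/[CH:3]=[CH:1]/COC[CH:5]=[CH2:2])=[CH2:6]>>CCO[C:8]1=[CH:3][C@@H:1]2COC[C@H:5]2[CH2:2][CH2:6]1`. An ethoxy group sits on C8. C6 is a bare methylene end on C8. C3 stands between C8 and C1. C1 carries a chain with one ether oxygen, and that chain ends at C5. C2 is the methylene end on C5. I commit to the bond changes. C1-C5 forms and C6-C2 forms. C3-C8 rises to a double bond. C1-C3 drops to a single bond, and so do C8-C6 and C5-C2. The product as drawn has a six-membered ring fused to a five-membered ring that holds the oxygen. As drawn, from left to right, this step is an intramolecular Diels-Alder reaction. The saddle point I am following has a trans ring fusion.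

From the structures one would expect the ethoxy group to make the diene more reactive. The forecaster reasoned that the alkene had no activating group, so the tether should govern the rate. It thought the short tether would stop both forming bonds from reaching ideal geometry at once. The forecaster judged that a trans fusion would twist the system more than a cis one. That twist should push the barrier up. The forecaster reasoned that two pi bonds would turn into two new single bonds. It expected the rings and the trans fusion to reduce the energy released.

Now I need numbers. Energies are given in electronic energy at ωB97M-V/def2-TZVP//B3LYP-D3(BJ)/def2-SVP in the gas phase and a barrier is counted from the reactant at its lowest located minimum, unless something else is named. The calculation gives a 30.8 kcal/mol barrier above the reactant at its lowest located minimum, in electronic energy at ωB97M-V/def2-TZVP//B3LYP-D3(BJ)/def2-SVP in the gas phase. The blind forecast of 27.0 kcal/mol for the barrier in electronic energy above the reactant at its lowest located minimum at ωB97M-V/def2-TZVP//B3LYP-D3(BJ)/def2-SVP in the gas phase turned out 3.8 kcal/mol too low.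

Next comes the kind of energy. With zero-point energy I have a 31.2 kcal/mol barrier above the reactant at its lowest located minimum, in electronic energy with zero-point energy at ωB97M-V/def2-TZVP//B3LYP-D3(BJ)/def2-SVP in the gas phase. I go on to enthalpy and find a 30.0 kcal/mol barrier above the reactant at its lowest located minimum, in enthalpy at ωB97M-V/def2-TZVP//B3LYP-D3(BJ)/def2-SVP in the gas phase. Free energy gives me a 33.9 kcal/mol barrier above the reactant at its lowest located minimum, in free energy (harmonic, 1 atm) at ωB97M-V/def2-TZVP//B3LYP-D3(BJ)/def2-SVP in the gas phase. Treating the low modes after Grimme, I get a 32.9 kcal/mol barrier above the reactant at its lowest located minimum, in free energy (low modes after Grimme, 1 atm) at ωB97M-V/def2-TZVP//B3LYP-D3(BJ)/def2-SVP in the gas phase. The standard state of a free energy names the reference concentration of a dissolved species to which that free energy refers. Switching the standard state, I reach a 33.9 kcal/mol barrier above the reactant at its lowest located minimum, in free energy (harmonic, 1 M) at ωB97M-V/def2-TZVP//B3LYP-D3(BJ)/def2-SVP in the gas phase and a 32.9 kcal/mol barrier above the reactant at its lowest located minimum, in free energy (low modes after Grimme, 1 M) at ωB97M-V/def2-TZVP//B3LYP-D3(BJ)/def2-SVP in the gas phase.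

Now the level of theory. Keeping the structures of the saddle point and of the minima on both sides as B3LYP-D3(BJ)/def2-SVP gave them, the barrier in electronic energy above the reactant at its lowest located minimum in the gas phase is 25.8 kcal/mol at B3LYP-D3(BJ)/def2-SVP, 30.3 kcal/mol at B3LYP/6-31G(d), 25.5 kcal/mol at B3LYP-D3(BJ)/6-31G(d), 31.6 kcal/mol at ωB97X-D/def2-TZVP and 30.8 kcal/mol at ωB97M-V/def2-TZVP. I take the shifts one at a time. From B3LYP-D3(BJ)/def2-SVP to B3LYP/6-31G(d)//B3LYP-D3(BJ)/def2-SVP the barrier, counted from the reactant at its lowest located minimum, rises by 4.5 kcal/mol; both barriers are in electronic energy in the gas phase. Next, from B3LYP-D3(BJ)/def2-SVP to B3LYP-D3(BJ)/6-31G(d)//B3LYP-D3(BJ)/def2-SVP the barrier, counted from the reactant at its lowest located minimum, moves by 0.3 kcal/mol: the two values count as about the same; both barriers are in electronic energy in the gas phase. Then, from B3LYP-D3(BJ)/def2-SVP to ωB97X-D/def2-TZVP//B3LYP-D3(BJ)/def2-SVP the barrier, counted from the reactant at its lowest located minimum, rises by 5.8 kcal/mol; both barriers are in electronic energy in the gas phase.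

I finish where the step leads. The path ends with a reaction energy of -37.0 kcal/mol between the minima at the two ends of the path, in electronic energy at ωB97M-V/def2-TZVP//B3LYP-D3(BJ)/def2-SVP in the gas phase. I also note a reaction energy of -36.6 kcal/mol between the reactant and the product, each at its lowest located minimum, in electronic energy at ωB97M-V/def2-TZVP//B3LYP-D3(BJ)/def2-SVP in the gas phase. The geometry's level gives a reaction energy of -34.4 kcal/mol between the minima at the two ends of the path, in electronic energy at B3LYP-D3(BJ)/def2-SVP in the gas phase. The blind forecast of -30.0 kcal/mol for the reaction energy in electronic energy between the reactant and the product, each at its lowest located minimum at ωB97M-V/def2-TZVP//B3LYP-D3(BJ)/def2-SVP in the gas phase turned out 6.6 kcal/mol too high.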